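How far along its path does the saddle point of this step lie, and where does that place it among the steps of its class?

Begin at the reactant end of the path, before any bond has started to change. The molecule there is `C=C[C@H](OC#N)c1cccc(Cl)c1`, and the whole step, with its reacting atoms labelled, is drawn as `Clc1cccc([C@H:2]([CH:1]=[CH2:4])[O:7][C:3]#[N:9])c1>>Clc1cccc(/[CH:2]=[CH:1]\[CH2:4][N:9]=[C:3]=[O:7])c1`. As drawn, from left to right, this step is a [3,3]-sigmatropic rearrangement of an allylic cyanate or thiocyanate to an isocyanate or isothiocyanate.

Take the left-hand structure atom by atom. C2 is a saturated carbon, a stereocentre as drawn, and it carries four different things: a hydrogen, the aryl ring, the oxygen O7 and the alkene carbon C1. The aryl ring has a chlorine meta to the point where C2 is attached. C1 bears one hydrogen and is double-bonded to C4, a terminal methylene end. O7 joins C2 to the cyano group, whose carbon C3 is triple-bonded to N9. So the aryl ring is the one group other than hydrogen on any of the reacting atoms: C1 and C4 carry hydrogens besides their chain bonds, while C3 and N9 carry nothing else at all.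

Now the right-hand structure. One bond forms, N9-C4, and one breaks, O7-C2. The other four bonds change order. C3-O7 rises to a double bond, and N9-C3, drawn triple on the left, is drawn double on the right, so N9, C3 and O7 make up the isocyanate group. C2-C1 rises to a double bond and C1-C4 drops to a single bond, so the alkene has moved one position along the three-carbon chain. C4 is still a methylene, now joined to C1 and N9. C2 has become an alkene carbon holding its hydrogen and the aryl ring, and its stereocentre is gone. The chlorine stands where it stood, and no hydrogen moves. At the saddle point the reacting atoms form a ring of six atoms, running C2, C1, C4, N9, C3, O7 and back to C2.

A bond's progress is the share made of its change in Wiberg bond order from end to end of the path; the energies, electronic, in the gas phase, at B3LYP-D3(BJ)/def2-SVP, count from the minimum at the reactant end of the path. This step's barrier is 10.8 kcal/mol and its reaction energy -32.4 kcal/mol. At the saddle point N9-C4 measures 2.56 Å (bond order 0.14) and O7-C2 measures 2.04 Å (bond order 0.33). There the two forming and breaking bonds have come 37% of their way on the mean; in its class, 162 steps computed alike, the median is 38% and eight of ten lie between 34% and 41%: this step lies inside that span. These steps split at their median reaction energy, -29.8 kcal/mol: the more downhill half has its saddle points at a median of 36%, the other half at 40%: in this class the bonds have come less far at the saddle points of the more downhill steps; this step is of the more downhill half. Its class beside two others computed alike, in the order of their median reaction energies; each gives that median and the median of how far the bonds have come at the saddle points: a 1,3-dipolar cycloaddition of an azide to an alkyne, 145 steps: -66.6 kcal/mol, 22%; this step's class, 162 steps: -29.8 kcal/mol, 38%; a four-electron ring opening of a 1-azetine, 284 steps: -6.2 kcal/mol, 46%. Within 4 points of the median of this step's class: there lie eight of ten or more of its steps, and so much a next step of the class has to allow for; less far the more downhill that next step is.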